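`C[Si](C)(C)[C:4]1=[CH:3][CH:5]=[CH:8][CH2:7][S:1]1`

What changes in this ring opening when the group on C4 is a methoxycarbonyl group in place of a trimethylsilyl group?

Let us begin with the drawings. The trimethylsilyl member is this reaction: `C[Si](C)(C)[C:4]1=[CH:3][CH:5]=[CH:8][CH2:7][S:1]1>>C[Si](C)(C)[C:4](/[CH:3]=[CH:5]\[CH:8]=[CH2:7])=[S:1]`. The methoxycarbonyl member starts from `COC(=O)[C:4]1=[CH:3][CH:5]=[CH:8][CH2:7][S:1]1`. Each ring has six atoms, one sulfur and five carbons, and the varied group sits on C4. C4 is bonded directly to S1. S1-C7 breaks, which opens the ring, and S1-C4 rises to a double bond. Along the chain, C3-C4 and C8-C5 drop to single bonds, while C5-C3 and C7-C8 rise to double bonds. The group therefore stands on the carbon next to S1, an atom of the breaking bond.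

From the structures alone one would expect a transition state with some polar character, with positive charge gathering on the sulfur side. The forecaster reasoned that the trimethylsilyl group would feed electron density into that charge at C4. It reasoned that the methoxycarbonyl group would pull electron density out of the same carbon and leave the transition state less stabilized. It expected the trimethylsilyl member to have the lower barrier and guessed a size for the gap.

Unless something else is named, an energy here is an electronic energy at ωB97M-V/def2-TZVP on geometries from B3LYP-D3(BJ)/def2-SVP in the gas phase and a barrier is counted from the reactant at its lowest located minimum. The blind forecast that the trimethylsilyl member would have the lower barrier holds: the barrier in electronic energy above the reactant at its lowest located minimum at ωB97M-V/def2-TZVP//B3LYP-D3(BJ)/def2-SVP in the gas phase for the trimethylsilyl member, 32.9 kcal/mol, is lower than that for the methoxycarbonyl member, 35.8 kcal/mol. As for the size of the gap, the blind forecast of 2.0 kcal/mol for the gap by which the trimethylsilyl member would lie below the other, both barriers taken in electronic energy above the reactant at its lowest located minimum at ωB97M-V/def2-TZVP//B3LYP-D3(BJ)/def2-SVP in the gas phase, came out 0.9 kcal/mol too small, which counts as a hit. Read from one member to the other, the barrier in electronic energy above the reactant at its lowest located minimum at ωB97M-V/def2-TZVP//B3LYP-D3(BJ)/def2-SVP in the gas phase of the trimethylsilyl member lies 2.9 kcal/mol below that of the methoxycarbonyl member.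

Now to each transition state, and to the bond nearest the change. The optimised structures show S1-C7 measuring 2.67 Å at the transition state of the trimethylsilyl member, beside S1-C7 measuring 2.64 Å at the transition state of the methoxycarbonyl member. Bond orders are Wiberg bond orders in the IAO basis, at B3LYP-D3(BJ)/def2-SVP. How far has that bond come? The share of its change in bond order that S1-C7 has made at the transition state of the methoxycarbonyl member, 77%, and that at the transition state of the trimethylsilyl member, 79%, are about the same. For the position along the path, the transition state is late in both members.

The step ends in an open chain with a carbon-sulfur double bond. The reaction energy in electronic energy between the reactant and the product, each at its lowest located minimum at ωB97M-V/def2-TZVP//B3LYP-D3(BJ)/def2-SVP in the gas phase for the methoxycarbonyl member, 25.3 kcal/mol, and that for the trimethylsilyl member, 24.4 kcal/mol, are about the same. For the method behind the geometries, the barrier in electronic energy above the reactant at its lowest located minimum at B3LYP-D3(BJ)/def2-SVP in the gas phase for the trimethylsilyl member, 25.0 kcal/mol, is lower than that for the methoxycarbonyl member, 28.5 kcal/mol.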